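`CN(C)c1ccc(C[S:3][O:6][CH2:1][C:8]#[CH:2])cc1`

Start with what hangs on the reacting atoms. S3 carries a benzyl group with a dimethylamino group at the para position, and it is bonded to O6. O6 sits on the methylene carbon C1. C1 is joined to the alkyne carbon C8, and C2 is the terminal alkyne carbon with its hydrogen. The reaction as drawn is `CN(C)c1ccc(C[S:3][O:6][CH2:1][C:8]#[CH:2])cc1>>CN(C)c1ccc(C[S@:3]([CH:2]=[C:8]=[CH2:1])=[O:6])cc1`. The step drawn here, read from left to right, is a [2,3]-sigmatropic rearrangement of a propargylic sulfenate to an allenyl sulfoxide. On the right of the drawing, S3 bears O6 as a double bond, and C2, C8 and C1 make up the allene. C2-S3 forms and C1-O6 breaks. C8-C1 rises to a double bond, C2-C8 drops from a triple to a double bond, and O6-S3 rises to a double bond. At the transition state S3, O6, C1, C8 and C2 make a ring of five atoms.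

The forecaster reasoned that this ring would carry the atoms through one saddle with no intermediate, in one stage. It reasoned that a weak sulfur-oxygen single bond traded for a strong sulfoxide bond would release energy, and that this release would push the transition state toward the reactant side. The forecaster expected an early transition state. The forecaster thought the dimethylamino group would make sulfur richer in electrons and ease its attack on C2. The forecaster concluded that the barrier should be easy to cross. The forecaster argued that the cyclic flow of electrons would couple breaking and forming tightly, and that the two bonds should move together.

Now to the calculation. The level is B3LYP-D3(BJ)/def2-SVP in the gas phase and the energies are given in electronic energy, unless something else is named; a barrier is counted from the minimum at the reactant end of the path. Bond orders are Wiberg bond orders in the IAO basis. Take the gap between C2 and S3, with C1-O6 beside it. At 23% of the stretch of the path in which the bonds change the electronic energy at B3LYP-D3(BJ)/def2-SVP in the gas phase is 16.4 kcal/mol above the minimum at the reactant end of the path, with C2-S3 at 2.51 Å (bond order 0.19), C1-O6 at 1.51 Å (0.83).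

Where does the transition state lie? The transition state comes at 47% of the stretch of the path in which the bonds change. The blind forecast that the transition state would be early does not hold: judged by how far the bond changes have come at the transition state, 51% on average (under 40% early, over 60% late), the transition state is central; the per cent of the stretch says where it lies on the way, which is another measure.

How high is the climb? The calculation gives a barrier of 21.2 kcal/mol in electronic energy above the minimum at the reactant end of the path at ωB97M-V/def2-TZVP//B3LYP-D3(BJ)/def2-SVP in the gas phase. Beside it stands a barrier of 20.9 kcal/mol in electronic energy above the minimum at the reactant end of the path at B3LYP-D3(BJ)/def2-SVP in the gas phase. The blind forecast of 16.0 kcal/mol for the barrier in electronic energy above the minimum at the reactant end of the path at B3LYP-D3(BJ)/def2-SVP in the gas phase was 4.9 kcal/mol too low.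

Do C2-S3 and C1-O6 change together along the path? The blind forecast that the two bonds would change together along the path is left without a verdict here.

Look again at C2-S3 and C1-O6. At 50% of the stretch of the path in which the bonds change the electronic energy at B3LYP-D3(BJ)/def2-SVP in the gas phase is 20.8 kcal/mol above the minimum at the reactant end of the path, with C2-S3 at 2.12 Å (bond order 0.55), C1-O6 at 1.80 Å (0.52). The point at 50% of that stretch is not the path's end: its energy stands 18.7 kcal/mol above the minimum at the product end of the path. The step has a 2.1 kcal/mol reaction energy in electronic energy between the minima at the two ends of the path at B3LYP-D3(BJ)/def2-SVP in the gas phase.

How does the path run, in one stage or in more? The blind forecast that the path would run in one stage holds: along the path the bonds change in one stage. A basis as small as def2-SVP describes oxidised sulfur poorly. On the same geometries the more reliable ωB97M-V/def2-TZVP gives this step a reaction energy of -4.7 kcal/mol. In electronic energy the step is therefore downhill, not uphill.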